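The bonds to be made and broken are read off the labelled reaction `N#Cc1ccc(-c2ccc[c:3](-[c:6]3[n:2][o:5][c:8](=O)[o:9]3)c2)cc1>>N#Cc1ccc(-c2ccc[c:3]([N:2]=[C:6]=[O:9])c2)cc1.O=[C:8]=[O:5]`. C3-N2 forms; C3-C6, N2-O5 and C8-O9 break. On the left stands a five-membered ring of C6, N2, O5, C8 and O9, with an exocyclic oxygen doubly bonded to C8 and the aryl carbon C3 attached to C6. Meta to that link, the aryl ring carries a second benzene ring with a cyano group para to the ring-ring bond, and both stand unchanged on the right. The aryl group changes its partner from C6 to N2. Of the bonds that break, N2-O5 and C8-O9 lie in the ring. On the right, N2 stands between C3 and C6, and C6-O9 rises to a double bond. O5-C8 rises to a double bond in the departing carbon dioxide. The step drawn here, read from left to right, is a loss of carbon dioxide from a dioxazolone to an isocyanate (the Lossen type).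

The saddle point of this step and the minima on both sides were optimised at B3LYP-D3(BJ)/def2-SVP, and each other level named below is a single point on those geometries. What does each of these levels do to the barrier, with the structures left as they stand? And how high is the barrier at each of them? Barriers are counted from the reactant at its lowest located minimum; unless something else is named they are given in electronic energy, in the gas phase, at B3LYP-D3(BJ)/def2-SVP.

The first single point changes the basis set and keeps the functional: in electronic energy in the gas phase, the change from B3LYP-D3(BJ)/def2-SVP to B3LYP-D3(BJ)/def2-TZVP//B3LYP-D3(BJ)/def2-SVP lowers the barrier, counted from the reactant at its lowest located minimum, by 4.5 kcal/mol. Three levels of a second functional come next, each with a basis set of its own. With the first of them, in electronic energy in the gas phase, the change from B3LYP-D3(BJ)/def2-SVP to M06-2X/6-31G(d)//B3LYP-D3(BJ)/def2-SVP raises the barrier, counted from the reactant at its lowest located minimum, by 10.4 kcal/mol. With the second, in electronic energy in the gas phase, the change from B3LYP-D3(BJ)/def2-SVP to M06-2X/6-311+G(d,p)//B3LYP-D3(BJ)/def2-SVP raises the barrier, counted from the reactant at its lowest located minimum, by 4.8 kcal/mol. With the third, in electronic energy in the gas phase, the change from B3LYP-D3(BJ)/def2-SVP to M06-2X/def2-TZVP//B3LYP-D3(BJ)/def2-SVP raises the barrier, counted from the reactant at its lowest located minimum, by 7.4 kcal/mol. A third functional closes the series, and there, in electronic energy in the gas phase, the change from B3LYP-D3(BJ)/def2-SVP to ωB97X-D/def2-TZVP//B3LYP-D3(BJ)/def2-SVP raises the barrier, counted from the reactant at its lowest located minimum, by 3.5 kcal/mol.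

Now the barriers themselves, in the same sequence. In the calculation, the geometry's own level has a barrier of 42.3 kcal/mol in electronic energy above the reactant at its lowest located minimum at B3LYP-D3(BJ)/def2-SVP in the gas phase. The single point with the new basis set yields a barrier of 37.9 kcal/mol in electronic energy above the reactant at its lowest located minimum at B3LYP-D3(BJ)/def2-TZVP//B3LYP-D3(BJ)/def2-SVP in the gas phase. The first level of the second functional yields a barrier of 52.8 kcal/mol in electronic energy above the reactant at its lowest located minimum at M06-2X/6-31G(d)//B3LYP-D3(BJ)/def2-SVP in the gas phase. Its second level has a barrier of 47.1 kcal/mol in electronic energy above the reactant at its lowest located minimum at M06-2X/6-311+G(d,p)//B3LYP-D3(BJ)/def2-SVP in the gas phase. Its third level has a barrier of 49.7 kcal/mol in electronic energy above the reactant at its lowest located minimum at M06-2X/def2-TZVP//B3LYP-D3(BJ)/def2-SVP in the gas phase. The third functional closes the series with a barrier of 45.8 kcal/mol in electronic energy above the reactant at its lowest located minimum at ωB97X-D/def2-TZVP//B3LYP-D3(BJ)/def2-SVP in the gas phase.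

The other end of the path poses one further question: what is the energy of the isocyanate and carbon dioxide, as separate molecules, against the reactant? The geometry's own level has a reaction energy of -41.4 kcal/mol in electronic energy between the separate, relaxed molecules of the two sides at B3LYP-D3(BJ)/def2-SVP in the gas phase. The single point with the new basis set yields a reaction energy of -45.3 kcal/mol in electronic energy between the separate, relaxed molecules of the two sides at B3LYP-D3(BJ)/def2-TZVP//B3LYP-D3(BJ)/def2-SVP in the gas phase. The three levels of the second functional have, in turn, a reaction energy of -32.7 kcal/mol in electronic energy between the separate, relaxed molecules of the two sides at M06-2X/6-31G(d)//B3LYP-D3(BJ)/def2-SVP in the gas phase. Next comes a reaction energy of -42.1 kcal/mol in electronic energy between the separate, relaxed molecules of the two sides at M06-2X/6-311+G(d,p)//B3LYP-D3(BJ)/def2-SVP in the gas phase. Then comes a reaction energy of -40.0 kcal/mol in electronic energy between the separate, relaxed molecules of the two sides at M06-2X/def2-TZVP//B3LYP-D3(BJ)/def2-SVP in the gas phase. The third functional closes the series with a reaction energy of -42.9 kcal/mol in electronic energy between the separate, relaxed molecules of the two sides at ωB97X-D/def2-TZVP//B3LYP-D3(BJ)/def2-SVP in the gas phase.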